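Here is the problem as it is set. We are given the step `C=[CH:3][N:5](O)[C:2](=O)[OH:1]>>C=[CH:3][OH:1].O=[C:2]=[N:5]O`, in which one molecule gives two. How high is the barrier, and what is the reaction energy? The convention for the answer: what follows is electronic energy at B3LYP-D3/TZVP in the gas phase wherever nothing else is named, with each barrier counted from the reactant as the data set optimised it on its own. The energies are the RGD1 data set's own, at B3LYP-D3/TZVP; the set assigned the saddle point to this reaction with a trained classifier and reports no path followed from it at a DFT level; bond orders and charges are ours, at B3LYP-D3(BJ)/def2-SVP on the data set's geometries.

We begin with what the drawing tells us. In the reactant, N5 carries three things: the vinyl carbon C3, a hydroxyl group, and the carboxyl carbon C2. C2 in turn holds a carbonyl oxygen and the hydroxyl oxygen O1. In the products, O1 sits on C3, and N5 and C2 stay with each other in the second molecule. So C3-O1 forms, N5-C3 breaks and C2-O1 breaks. The atoms O1, C2, N5 and C3 close a ring of four atoms at the saddle point, and the hydrogen on O1 stays where it is.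

What kind of barrier goes with such a ring? The forecaster reasoned that a four-membered cyclic saddle point offers poor orbital overlap, so that the climb should be costly. It thought that two features would soften this. The forecaster argued that the carbonyl oxygen on C2 could spread out charge as O1 leaves, and that the lone pair on N5 could feed into the cumulated product. The forecaster held that C3 could accept the incoming oxygen through its pi system. Against that, it reasoned that cutting a bond between an alkene carbon and nitrogen would be expensive.

For this case the calculation gives a barrier of 81.4 kcal/mol in electronic energy at B3LYP-D3/TZVP in the gas phase (above the reactant as the data set optimised it on its own). On the height of the climb, the blind forecast of 43.0 kcal/mol for the barrier in electronic energy at B3LYP-D3/TZVP in the gas phase (above the reactant as the data set optimised it on its own) came out 38.4 kcal/mol too low.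

Next we ask where the two products stand in energy. The calculation gives a reaction energy of 33.9 kcal/mol in electronic energy at B3LYP-D3/TZVP in the gas phase (between the molecules of the two sides, each as the data set optimised it on its own). For the way back, it gives a reverse barrier of 47.5 kcal/mol in electronic energy at B3LYP-D3/TZVP in the gas phase (above the separate products, each as the data set optimised it on its own).

Now the geometry of the ring. The forecaster expected C2-O1 to be stretched beyond an ordinary single bond yet still held. It reasoned that N5 would hold on to C3 until the oxygen had engaged, so that N5-C3 should be the less stretched of the two breaking bonds.

The saddle point of the calculation shows C3-O1 at 1.66 Å and N5-C3 at 1.88 Å and C2-O1 at 1.60 Å at the transition state. The guess that N5-C3 would be the less stretched of the two breaking bonds did not hold. On the carbon-nitrogen distance, the forecast of 1.78 Å for N5-C3 came out 0.10 Å too short, which counts as a hit. On the carbon-oxygen distance, the forecast of 1.80 Å for C2-O1 came out 0.20 Å too long.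

How far has each bond come? A word on terms: by bond order is meant the Wiberg bond order in the IAO basis, by charge the IAO charge, at B3LYP-D3(BJ)/def2-SVP on the data set's geometries. On the new bond, C3-O1 has made 55% of its change in bond order at the transition state. On the two old ones, N5-C3 has made 58% of its change in bond order, and C2-O1 has made 43% of its change in bond order. Set side by side, the bond order of C2-O1 at the transition state, 0.61, is larger than that of N5-C3, 0.46. The fourth edge of the ring appears as N5-C2 with a bond order of 1.40 at the transition state. Over the ring, the three forming and breaking bonds have made 52% of their change in bond order on average, and the transition state is central. The calculation also gives a synchronicity of 0.91 at the transition state.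

Where does the charge sit in the ring? We find 0.53 e on C2 at the transition state and -0.39 e on O1. On the other edge we find 0.10 e on C3 and -0.18 e on N5.

Answer: a barrier of 81.4 kcal/mol in electronic energy at B3LYP-D3/TZVP in the gas phase (above the reactant as the data set optimised it on its own); a reaction energy of 33.9 kcal/mol in electronic energy at B3LYP-D3/TZVP in the gas phase (between the molecules of the two sides, each as the data set optimised it on its own).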